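Which bonds have to be made and which broken in this step, `C[N+:5](=[CH2:6])[N-:8]C(=O)C(F)(F)F.C/[CH:2]=[CH:9]\OC(F)(F)F>>C[N:5]1[CH2:6][C@H:2](C)[C@H:9](OC(F)(F)F)[N:8]1C(=O)C(F)(F)F`?

The step drawn here, read from left to right, is a 1,3-dipolar cycloaddition of an azomethine imine to an alkene.

Two bonds have to be made, C6-C2 and N8-C9, and each joins one molecule to the other. No bond breaks outright: C6-N5 drops to a single bond, and C2-C9 drops to a single bond. The new bond C6-C2 links the methylene end of the azomethine imine to the alkene carbon that bears the methyl group, and the new bond N8-C9 links the acylated nitrogen to the alkene carbon that bears the trifluoromethoxy group.

The azomethine imine is `C[N+:5](=[CH2:6])[N-:8]C(=O)C(F)(F)F`. Its C6 has two hydrogens and a double bond to N5, which bears the formal positive charge and a methyl group. N8 bears the formal negative charge and the trifluoroacetyl group.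

The alkene is `C/[CH:2]=[CH:9]\OC(F)(F)F`. C2 bears a methyl group and C9 a trifluoromethoxy group, and these two groups stand on the same side of the double bond as drawn.

The product side is one molecule, `C[N:5]1[CH2:6][C@H:2](C)[C@H:9](OC(F)(F)F)[N:8]1C(=O)C(F)(F)F`. It has one five-membered ring, and its drawing shows no formal charges. C2 and C9 are alkene carbons on the left of the arrow and saturated ring carbons on the right, each drawn as a defined stereocentre. C6 is a doubly bonded carbon on the left and a ring methylene on the right.

The class is one in which two molecules become one; the geometries, the harmonic frequencies and the energies all come from one level, B3LYP-D3(BJ)/def2-SVP in the gas phase; the two reaction energies told here are taken between the separate, relaxed molecules of the two sides, as the product side's energy less the reactant side's; free energies are for ideal gases at 298.15 K, each species at 1 atm. The correction of this step is +19.4 kcal/mol: its reaction energy is -46.0 kcal/mol in electronic energy and -26.6 kcal/mol in free energy. By itself the entropy term is +15.9 kcal/mol: of two molecules' translation and rotation only one molecule's is left in the product; zero-point energy and thermal enthalpy make up the other +3.5 kcal/mol of the correction. Class aside, over 22,021 computed steps in which two molecules become one, none larger than 28 non-hydrogen atoms, the corrections have their median at +18.1 kcal/mol; +16.1 kcal/mol to +19.7 kcal/mol holds four in five; a step of an unknown class can go by this: add 18.1 kcal/mol to its electronic reaction energy, give or take 2.0 kcal/mol. That count is mostly of cycloadditions, though, and a whole class of any kind can lie outside its margin, often at about 15 kcal/mol. For the 238 steps counted in this class alone the correction has a median of +18.7 kcal/mol and spans +17.7 kcal/mol to +19.7 kcal/mol in four cases of five; this step lies inside that range. For a further step of the class: add 18.7 kcal/mol to its electronic reaction energy to obtain the one in free energy; margin 1.0 kcal/mol (how far that range reaches from its median); what the margin covers is the correction's spread, not the error of a reaction energy. On this step the coarser rule gives -27.9 kcal/mol against -26.6 kcal/mol computed: 1.3 kcal/mol apart, inside the coarser rule's margin of 2.0 kcal/mol. The class's rule, worked likewise: -46.0 kcal/mol plus 18.7 kcal/mol gives -27.3 kcal/mol, 0.7 kcal/mol from the computed -26.6 kcal/mol, inside the class's margin of 1.0 kcal/mol; the nearer estimate is the class's.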